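The step `CS/[CH:3]=[CH:8]/[C:6](C)=[CH2:4].N#C[C:9]#[CH:5]>>CS[C@@H:3]1[CH:8]=[C:6](C)[CH2:4][CH:5]=[C:9]1C#N` has to make two bonds, C4-C5 and C3-C9, and no bonded pair of atoms comes apart entirely. The step drawn here, read from left to right, is a Diels-Alder reaction with an alkyne as the dienophile. Two molecules stand on the left side. The diene `[CH2:4]=[C:6](C)/[CH:8]=[CH:3]/SC` has a chain of four carbons, running C3, C8, C6, C4, with the double bonds C8-C3 and C4-C6 joined by the single bond C6-C8. The alkyne `[CH:5]#[C:9]C#N` has its triple bond between C5 and C9. C3, at one end of the diene, carries a methylsulfanyl group and one hydrogen, and C4, at the other end, is a methylene carbon. C6 carries a methyl group. C9 carries the cyano group, and C5 is the terminal alkyne carbon with one hydrogen. One molecule stands on the right side: `CS[C@@H:3]1[CH:8]=[C:6](C)[CH2:4][CH:5]=[C:9]1C#N`, with a carbon ring of six atoms. The new bond C3-C9 links the carbon bearing sulfur to the carbon bearing the cyano group, and the new bond C4-C5 links the methylene carbon to the alkyne's terminal carbon. C8-C3 drops to a single bond, and C4-C6 drops to a single bond. C6-C8 rises to a double bond. The triple bond C5-C9 drops to a double bond. C3 is a stereocentre in the ring, drawn with one configuration. The level is B3LYP-D3(BJ)/def2-SVP in the gas phase, for geometries and harmonic frequencies too; both reaction energies are taken between the separate, relaxed molecules of the two sides, the reactant side's energy being taken off the product side's; in this class two molecules become one. This step's reaction energy: -69.1 kcal/mol in electronic energy, -64.2 kcal/mol with zero-point energy; the correction is +4.9 kcal/mol. The correction is a change in zero-point energy, the energy that every vibration keeps even at absolute zero: two molecules end as one, so free motion has turned into further vibrations, and the product side holds more zero-point energy. Over 22,029 computed steps of every class in which two molecules become one (up to 28 non-hydrogen atoms), the median correction is +4.5 kcal/mol, four in five from +3.4 kcal/mol to +5.6 kcal/mol; for a similar step of a class not counted here: add 4.5 kcal/mol to its electronic reaction energy; margin 1.1 kcal/mol. That margin comes from the classes counted, most of them cycloadditions, and holds less often outside them. The 121 steps counted for this class have their median correction at +4.5 kcal/mol, and four in five of the corrections lie between +3.7 kcal/mol and +5.2 kcal/mol; this step's own correction lies inside that range. For a further step of the class: add 4.5 kcal/mol to its electronic reaction energy to obtain the one with zero-point energy; margin 0.8 kcal/mol, as far as that range reaches from the median; a margin here is on the correction alone, not on the reaction energy's own accuracy. The coarser rule, worked on this step, gives -64.6 kcal/mol where the calculation has -64.2 kcal/mol: 0.4 kcal/mol apart, inside the coarser rule's margin of 1.1 kcal/mol. Worked with the class's median, -69.1 kcal/mol plus 4.5 kcal/mol comes to -64.6 kcal/mol, 0.4 kcal/mol from the computed -64.2 kcal/mol, inside the class's margin of 0.8 kcal/mol; of the two rules neither lands nearer.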